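`O=[C:6]1[O:11][C@@H:9]2[CH:8]=[CH:10][C@@:2]1(Cl)[C:1](c1ccccn1)=[CH:7]2`

Reading the drawing first. C2 carries the chlorine and the carbonyl carbon C6, and its neighbour C1 carries the pyridyl ring. C9 carries one hydrogen and the ester oxygen O11, and O11 is bonded to C6. A bridge of C6 and O11 therefore ties C2 to C9. C8 and C10 share a double bond, and C1 and C7 share another.

The step as drawn: `O=[C:6]1[O:11][C@@H:9]2[CH:8]=[CH:10][C@@:2]1(Cl)[C:1](c1ccccn1)=[CH:7]2>>O=[C:6]=[O:11].Cl[c:2]1[cH:10][cH:8][cH:9][cH:7][c:1]1-c1ccccn1`. The step drawn here, read from left to right, is a retro-Diels-Alder loss of carbon dioxide from the bicyclic adduct of a 2-pyrone and an alkyne. Two bonds break, C2-C6 and C9-O11, and the bridge leaves as carbon dioxide. What stays behind is a benzene ring carrying the chlorine on C2 and the pyridyl ring on C1.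

The forecaster reasoned that two single bonds had to loosen before the new benzene ring paid anything back. It expected the extra double bond and the pyridyl group to lower that cost. It argued that loosening C9-O11 would leave a comfortable allyl-type cation at C9 beside a carboxylate fragment. It reasoned that loosening C2-C6 first would put negative charge on the carbonyl carbon. C9-O11 should then stretch earlier than C2-C6. The transition state should sit roughly midway with both bonds stretched. The forecaster pictured one smooth stage with no intermediate on the way.

Now the calculation. Unless something else is named, an energy here is an electronic energy at B3LYP-D3(BJ)/def2-SVP in the gas phase, and a barrier is counted from the minimum at the reactant end of the path. Bond orders are Wiberg bond orders in the IAO basis and charges are IAO charges.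

Watch C2-C6 and C9-O11 on the way up. 25% into the stretch of the path in which the bonds change, the electronic energy at B3LYP-D3(BJ)/def2-SVP in the gas phase stands at 11.5 kcal/mol above the minimum at the reactant end of the path; C2-C6 is 1.71 Å long (bond order 0.71), C9-O11 is 1.81 Å long (0.59).

Where on the path does the transition state lie? The transition state comes at 34% of the stretch of the path in which the bonds change. At the transition state, C9-O11 is further along than C2-C6. The blind forecast that the transition state would be central does not hold: judged by how far the bond changes have come at the transition state, 38% on average (under 40% early, over 60% late), the transition state is early; the per cent of the stretch says where it lies on the way, which is another measure.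

Do C2-C6 and C9-O11 change together, or one after the other? The blind forecast that C9-O11 would change before C2-C6 along the path has the numbers leaning in its favour: they put C9-O11 ahead, though not by enough on every measure for a firm call. C9-O11 reaches half of its change at 36% of the stretch of the path in which the bonds change; C2-C6 reaches half of its change at 49% of that stretch.

How high does the transition state stand? The calculation gives a 17.3 kcal/mol barrier in electronic energy above the minimum at the reactant end of the path at ωB97M-V/def2-TZVP//B3LYP-D3(BJ)/def2-SVP in the gas phase. The path itself has a 12.6 kcal/mol barrier in electronic energy above the minimum at the reactant end of the path at B3LYP-D3(BJ)/def2-SVP in the gas phase. The blind forecast of 27.0 kcal/mol for the barrier in electronic energy above the minimum at the reactant end of the path at B3LYP-D3(BJ)/def2-SVP in the gas phase came out 14.4 kcal/mol too high.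

On the shape of the path, the blind forecast that the path would run in one stage holds: along the path the bonds change in one stage.

Now C2-C6 and C9-O11 once more. 95% into the stretch of the path in which the bonds change, the electronic energy at B3LYP-D3(BJ)/def2-SVP in the gas phase stands at 25.8 kcal/mol below the minimum at the reactant end of the path; C2-C6 is 2.36 Å long (bond order 0.08), C9-O11 is 2.31 Å long (0.03). The point at 95% of that stretch is not the path's end: its energy stands 31.4 kcal/mol above the minimum at the product end of the path. The step has a -57.2 kcal/mol reaction energy in electronic energy between the minima at the two ends of the path at B3LYP-D3(BJ)/def2-SVP in the gas phase.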